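Two bonds have to be made in `[CH:6]#[N+:3][NH-:4].CC[CH:1]=[C:8](C)C>>CC[C@H:1]1[NH:4][N:3]=[CH:6][C:8]1(C)C`: C6-C8 and N4-C1. Take nothing on trust and read the drawing atom by atom.

On the left stands `[CH:6]#[N+:3][NH-:4]`, a chain of three heavy atoms. C6 carries one hydrogen and is drawn with a triple bond to N3. N3 bears the formal positive charge. N4 bears the formal negative charge and one hydrogen, and N3-N4 is drawn as a single bond. Beside it stands `CC[CH:1]=[C:8](C)C`, whose double bond joins C1 to C8. C1 carries one hydrogen and an ethyl group, while C8 carries two methyl groups.

Now check the right side, atom for atom. The product is drawn as a ring of five atoms. Walking round it from C1 gives N4, N3, C6, C8 and back to C1. C8-C1 drops to a single bond. C6-N3 is drawn there as a double bond, and N3-N4 is still drawn single, with both formal charges gone. Count the hydrogens as well: C1, C6 and N4 each keep theirs, and none moves from one atom to another.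

The step drawn here, read from left to right, is a 1,3-dipolar cycloaddition of a nitrile imine to an alkene.

A drawing of the two ends gives atoms and bonds; energies have to come from the calculation. For the energies, what follows is electronic energy at B3LYP-D3(BJ)/def2-SVP in the gas phase, with each barrier counted from the complex of the two partners, wherever nothing else is named. For the bonds, by bond order is meant the Wiberg bond order in the IAO basis, by charge the IAO charge. The path has a single stage.

What separates C6 from C8, and N4 from C1, near the start of the stretch in which the bonds change? 3% of the way along the stretch of the path in which the bonds change, the electronic energy at B3LYP-D3(BJ)/def2-SVP in the gas phase lies 7.4 kcal/mol above the complex of the two partners; C6-C8 measures 2.60 Å (bond order 0.07), N4-C1 measures 2.71 Å (0.06).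

Where does the transition state lie? The transition state comes at 28% of the stretch of the path in which the bonds change.

And how high does it stand? The calculation gives a barrier that comes to 11.7 kcal/mol in electronic energy above the complex of the two partners at B3LYP-D3(BJ)/def2-SVP in the gas phase. Beside it stands a barrier that comes to 13.7 kcal/mol in electronic energy above the complex of the two partners at ωB97M-V/def2-TZVP//B3LYP-D3(BJ)/def2-SVP in the gas phase.

How far have the two forming bonds come at that saddle point? Early or late is judged here by the bond orders: on average the two forming bonds have come 24% of their way at the transition state (early under 40%, late over 60%), which makes it early; the place on the way, in per cent of the stretch, is a second measure.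

And C6-C8 and N4-C1 at a point beyond the transition state: what do they measure there? 76% of the way along the stretch of the path in which the bonds change, the electronic energy at B3LYP-D3(BJ)/def2-SVP in the gas phase lies 20.8 kcal/mol below the complex of the two partners; C6-C8 measures 1.64 Å (bond order 0.89), N4-C1 measures 2.04 Å (0.72).

From the point at 76% of that stretch the energy has 36.4 kcal/mol yet to fall to the minimum at the product end of the path. For the step as a whole there is a reaction energy of -57.2 kcal/mol in electronic energy between the minima at the two ends of the path at B3LYP-D3(BJ)/def2-SVP in the gas phase.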